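Both paths begin from the same pair of molecules, `C=[N+]([O-])C1CC1` and `C#CCN(C)C(C)=O`, and both end in a ring of five atoms. In the cyclopropyl compound, the labelled form `C1CC1[N+:9](=[CH2:4])[O-:5]` shows a chain of three atoms: the methylene end C4, then N9, which bears the cyclopropyl group and a formal positive charge, then O5, with a formal negative charge. C4 is doubly bonded to N9 as drawn. In the alkyne, `CC(=O)N(C)C[C:2]#[CH:3]`, C3 is the terminal carbon and holds one hydrogen, whereas C2 carries the methylene group that leads on to the amide nitrogen.

Each path joins the two ends of that chain, C4 and O5, to the two carbons of the triple bond. In each product C4-N9 drops to a single bond, and the link between C2 and C3 remains as the double bond of the ring. The cyclopropyl group and the amide group take no part in the drawn change on either side.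

The paths part at one choice: which alkyne carbon goes to which end of the chain. The substituted carbon at oxygen path is drawn as `C1CC1[N+:9](=[CH2:4])[O-:5].CC(=O)N(C)C[C:2]#[CH:3]>>CC(=O)N(C)C[C:2]1=[CH:3][CH2:4][N:9](C2CC2)[O:5]1`. Here C4-C3 and O5-C2 form, and the product is `CC(=O)N(C)C[C:2]1=[CH:3][CH2:4][N:9](C2CC2)[O:5]1`. Reading around its ring, O5 is bonded to the substituted carbon C2, and C4 to the terminal carbon C3. The substituted carbon at carbon path is drawn as `C1CC1[N+:9](=[CH2:4])[O-:5].CC(=O)N(C)C[C:2]#[CH:3]>>CC(=O)N(C)C[C:2]1=[CH:3][O:5][N:9](C2CC2)[CH2:4]1`. Here C4-C2 and O5-C3 form, and the product is `CC(=O)N(C)C[C:2]1=[CH:3][O:5][N:9](C2CC2)[CH2:4]1`, with O5 on the terminal carbon C3 and C4 on the substituted carbon C2. The two rings hold the same five atoms, joined in a different order.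

Three things are open. How far have the new bonds come at each transition state? How high is each barrier? And in which respects do the two transition states differ?

On both paths the reacting atoms form a ring of five atoms at the transition state. Progress along a bond needs a scale, and the bond orders are of Wiberg's kind, in the IAO basis, at B3LYP-D3(BJ)/def2-SVP. For the pairing of O5 with C2, C4-C3 has covered 36% of the way to its product bond order at the transition state of the substituted carbon at oxygen path, and O5-C2 has covered 27% of the way to its product bond order. For the pairing of O5 with C3, C4-C2 has covered 34% of the way to its product bond order at the transition state of the substituted carbon at carbon path, and O5-C3 has covered 30% of the way to its product bond order.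

With the bonds of both structures in view, the question of height comes next. The setting, unless another is named: electronic energy, ωB97M-V/def2-TZVP//B3LYP-D3(BJ)/def2-SVP, the gas phase, with a barrier measured from the separated molecules. From the substituted carbon at oxygen path to the substituted carbon at carbon path the barrier in electronic energy above the separated molecules at ωB97M-V/def2-TZVP//B3LYP-D3(BJ)/def2-SVP in the gas phase goes up by 4.2 kcal/mol, from 9.5 kcal/mol to 13.7 kcal/mol. In the terms of this comparison, the substituted carbon at oxygen path is favoured over the substituted carbon at carbon path, of the paths computed.

The transition states can now be taken one question at a time. How far have the forming bonds come overall? The mean share of their change in bond order that the two forming bonds have made at the transition state of the substituted carbon at oxygen path, 31%, and that at the transition state of the substituted carbon at carbon path, 32%, are about the same. Where do the structures stand on their paths? The transition state is early in both paths. Next comes the balance between the two forming bonds of each structure. The synchronicity at the transition state of the substituted carbon at carbon path, 0.95, is larger than that at the transition state of the substituted carbon at oxygen path, 0.84, and at the transition state of the substituted carbon at carbon path, C4-C2 and O5-C3 are about equally far along.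

The two products can be set side by side as well, and the reaction energy in electronic energy between the separate, relaxed molecules of the two sides at ωB97M-V/def2-TZVP//B3LYP-D3(BJ)/def2-SVP in the gas phase on the substituted carbon at oxygen path, -54.9 kcal/mol, is lower than that on the substituted carbon at carbon path, -51.9 kcal/mol. Beside the barriers given above stands a second pair, and the barrier in electronic energy above the separated molecules at B3LYP-D3(BJ)/def2-SVP in the gas phase on the substituted carbon at carbon path, 8.9 kcal/mol, is higher than that on the substituted carbon at oxygen path, 4.3 kcal/mol.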